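The forecaster saw the drawn reactant `[H]/[N:7]=[C:4](/N)[N:3](C)[CH:2](C)C` and product `C/[N:3]=[C:4](\N)[NH:7][CH:2](C)C`, the list of bonds that change, and the method; it saw no geometry of the saddle point and no energy. The drawings themselves say this. In the reactant N3 carries a methyl group and the isopropyl carbon C2, and N7 carries one hydrogen and is drawn with a double bond to C4. In the product C2 stands on N7, and the double bond is drawn between C4 and N3. Between the two pictures C2-N7 forms and C2-N3 breaks. C2, N3, C4 and N7 make up a ring of four atoms at the transition state. A further amino group on C4 is the same on both sides.

The forecaster reasoned that a saturated carbon shifted between two nitrogens in a four-membered arrangement would be awkward in geometry and in electrons. It thought that C2 would have to keep some bonding to both nitrogens, while its substituents would flatten toward a cation-like shape. The forecaster argued that a secondary carbon should tolerate this flattening better than a methyl carbon would. It expected the amino group on C4 to help the two nitrogens share the positive character. The barrier was nevertheless expected to be large for an uncatalysed shift of this kind. On the look of the saddle point, the forecaster judged the two sides to be near mirror images with close to balanced energies. From this it concluded that the transition state should be central, and that both partial bonds should be stretched to similar lengths. The breaking bond was expected to be marginally the shorter of the two.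

Now the geometry of the saddle point. The calculation gives C2-N7 at 2.24 Å and C2-N3 at 2.29 Å at the transition state. To say how much bonding remains at these distances a convention is needed: bond orders are Wiberg bond orders in the IAO basis and charges are IAO charges, at B3LYP-D3(BJ)/def2-SVP on the data set's geometries. The calculation gives C2-N7 with a bond order of 0.35 at the transition state and C2-N3 with a bond order of 0.35. Within the guanidine unit it gives C4-N3 with a bond order of 1.41 and N7-C4 with a bond order of 1.40. On how far each changing bond has come: C2-N7 has made 36% of its change in bond order, and C2-N3 has made 65% of its change in bond order. The charges at the three atoms of the shift come out as a charge of 0.10 e on C2, a charge of -0.41 e on N3 and a charge of -0.57 e on N7.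

The next question is the height of this saddle point. On the convention for the energies: unless something else is named, an energy here is an electronic energy at B3LYP-D3/TZVP in the gas phase, and a barrier is counted from the reactant as the data set optimised it on its own. The RGD1 data set reports no path followed from this saddle point at a DFT level; it assigned the saddle point to this reaction with a trained classifier; the energies, at B3LYP-D3/TZVP, are the set's own, and the bond orders and charges are ours, at B3LYP-D3(BJ)/def2-SVP on the set's geometries. The calculation gives a barrier of 67.5 kcal/mol in electronic energy at B3LYP-D3/TZVP in the gas phase (above the reactant as the data set optimised it on its own). Between the two sides it gives a -2.0 kcal/mol reaction energy in electronic energy at B3LYP-D3/TZVP in the gas phase (between the molecules of the two sides, each as the data set optimised it on its own). For the back reaction it gives a reverse barrier of 69.5 kcal/mol in electronic energy at B3LYP-D3/TZVP in the gas phase (above the product as the data set optimised it on its own).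

The verdicts come item by item. On the barrier: the blind forecast of 52.0 kcal/mol for the barrier in electronic energy at B3LYP-D3/TZVP in the gas phase (above the reactant as the data set optimised it on its own) came out 15.5 kcal/mol too low. On the position of the saddle point: the blind forecast that the transition state would be central holds: the transition state is central. On the forming bond: the blind forecast of 2.14 Å for C2-N7 at the transition state came out 0.10 Å too short, which counts as a hit. On the breaking bond: the forecast of 2.08 Å for C2-N3 came out 0.21 Å too short.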